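How high is the barrier in each of these molecules? I turn to the drawings. First comes `n1[c:4]([c:1](c(nc1-c1ccccc1)-c1ccccc1)C#N)[NH:2][C:3](=[O:6])[CH:7]1CCC[CH2:5]1`, compound P. Then comes `[C@@H:13]1(C[C@@H]2C(=C(c3ccc(cc3)O)[C@H]1O2)c1ccc(O)cc1)[C:12]([NH:11][c:14]1nc(ccc1)C)=[O:9]`, compound Q. Each shows a rotation around the bond from carbon to nitrogen in an N-aryl amide. Both axes join a carbonyl carbon to a nitrogen carrying a hydrogen and an aromatic ring. Energies and coordinates come from a neural network potential, OrbMol v2. I follow the labels first: O6, C3, N2, H2 and C4 in compound P. The same roles belong to O9, C12, N11, H11 and C14 in compound Q. Both carbonyl carbons also carry a ring carbon, C7 in compound P and C13 in compound Q. The differences start at those rings. In compound P the ring on N2 is a pyrimidine with a nitrile on C1, beside C4, and C7 belongs to a cyclopentane ring. In compound Q the ring on N11 is a pyridine with C14 bonded to the ring nitrogen, and a methyl group sits on the far side of that nitrogen. There C13 belongs to an oxygen-bridged bicyclic cage bearing hydroxyphenyl groups.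

I start with compound P. C4 and H2 of compound P trade places: C4 is on the side of O6 in the form it leaves, H2 in the form it reaches. In the form it leaves the torsion angle O6-C3-N2-H2 of compound P is about 155°, at the transition state 63°, in the form it reaches about 20°. The dihedral angle O6-C3-N2-C4 of compound P goes from about 5° in the form it leaves to -79° at the saddle and to about -175° in the form it reaches. At the saddle point C4 and H2 of compound P straddle the carbonyl plane and lean toward O6. I check the axis and its nitrogen. C3-N2 of compound P is 1.40 Å in the form it leaves, 1.46 Å at the saddle point and 1.40 Å in the form it reaches. In the form it leaves the sum of the three bond angles at N2 of compound P is 353°, at the saddle point about 350°, in the form it reaches 358°. The neighbouring bonds join in. The group joined through C4-N2 of compound P turns as well. The tilt about C4-N2, counted from flat, of compound P goes from about 50° in the form it leaves to about 25° in the transition state and to about 50° in the form it reaches. C3-C7 of compound P turns as well on the way. The dihedral angle N2-C3-C7-C5 of compound P is about 65° in the form it leaves, 73° at the saddle and about 100° in the form it reaches.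

Then I take compound Q. The side of O9 of compound Q is held by C14 in the form it leaves and by H11 in the form it reaches. C12-N11 of compound Q reads 1.46 Å at the saddle, against 1.37 Å in the form it leaves and 1.39 Å in the form it reaches. C14-N11 of compound Q turns as well on the way. C12-C13 of compound Q turns as well on the way.

I turn to the energies. Counting starts at the starting form, in gas-phase electronic energy. I set a saddle point 9.4 kcal/mol above the start for compound P beside a climb of 15.4 kcal/mol to the saddle point for compound Q. A single starting conformer stands behind each barrier. The end of compound P lies 2.9 kcal/mol above the start. The potential approximates ωB97M-V in def2-TZVPD. I also note a barrier of 6.5 kcal/mol for the way back of compound P. Each molecule has one located saddle point here, and others may exist. Counted from the start, the final form of compound Q is 10.6 kcal/mol higher. From compound P to compound Q the barrier goes up by 6.0 kcal/mol. I hold the drawings side by side again: pyrimidine against pyridine, cyclopentane against the bridged cage. The molecules differ in more than the groups beside the axis.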